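Look at the groups around the reacting atoms in this step: `c1ccc(N2CC[C:8](=[O+:3][O-:1])CC2)cc1>>c1ccc(N2CC[C:8]3(CC2)[O:1][O:3]3)cc1`. As drawn, from left to right, this step is a closure of a carbonyl oxide to a dioxirane. What do you find at C8? Two methylene groups flank it, and a double bond joins it to O3. What does O3 carry? It carries O1, with the formal positive charge on O3 and the formal negative charge on O1. Those methylene groups belong to a six-membered ring with one nitrogen. Where is that nitrogen? It stands opposite C8 in the ring and bears a phenyl group. Now, which bonds change, and between which atoms? C8-O1 forms, and C8-O3 drops to a single bond. What is new in the product? You now have a three-membered ring of two oxygens and one carbon. Its carbon, C8, is a spiro centre bearing O1, O3 and the two methylene groups, and the formal charges on the oxygens are gone.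

In this class one molecule passes through the saddle point; its barriers here are measured from the reactant at its lowest located minimum, at B3LYP-D3(BJ)/def2-SVP, gas phase, on that level's own geometries and harmonic frequencies. Vibrations keep half a quantum each even at absolute zero: the zero-point energy; its change on the way to the saddle point goes into the barrier. On this step a correction of -0.9 kcal/mol links the electronic barrier, 22.0 kcal/mol, to the barrier with zero-point energy, 21.1 kcal/mol. 32 steps counted for the class: a median correction of -0.9 kcal/mol, four in five between -1.4 kcal/mol and -0.7 kcal/mol; this step's correction lies inside that range. The electronic barrier of a further step, lowered by 0.9 kcal/mol, estimates the barrier with zero-point energy; the margin, 0.5 kcal/mol, was enough for at least four in five counted steps. Checked on this step itself: 21.1 kcal/mol from the rule, 21.1 kcal/mol from the calculation, a distance of 0.0 kcal/mol, inside the margin.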